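In `C[SiH:5](C)[CH2:6]/[CH:4]=[CH:9]/c1cccc(Cl)c1`, Si5 carries two methyl groups and a hydrogen and is bonded to the methylene carbon C6. C6 is joined to C4, C4 is double-bonded to C9, and C9 carries a hydrogen and a phenyl ring with a chlorine substituent. The step as drawn is `C[SiH:5](C)[CH2:6]/[CH:4]=[CH:9]/c1cccc(Cl)c1>>C[SiH:5](C)[C@@H:9](c1cccc(Cl)c1)[CH:4]=[CH2:6]`. As drawn, from left to right, this step is a 1,3-silyl shift of an allylsilane. Reading the two sides against each other, Si5-C9 forms and Si5-C6 breaks, while C6-C4 rises to a double bond and C4-C9 drops to a single bond. Si5 keeps its two methyl groups and its hydrogen, and C9 in the product bears both silicon and the ring. Two questions stand open from the drawing alone. How far has each silicon-carbon bond come at the transition state, and does one change before the other?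

The two ends of the path have Si5-C6 at 1.91 Å at the reactant end of the path and Si5-C9 at 1.93 Å at the product end of the path. The optimised transition state has 2.39 Å for Si5-C9 and 2.49 Å for Si5-C6 at the transition state. Bond orders are Wiberg bond orders in the IAO basis and charges are IAO charges, at B3LYP-D3(BJ)/def2-SVP. In these terms, Si5-C6 has made 81% of its change in bond order at the transition state, whereas Si5-C9 has made 25% of its change in bond order. Along the path Si5-C6 changes before Si5-C9. On average the two forming and breaking bonds stand at 53% of their change in bond order at the transition state, with a synchronicity of 0.47 at the transition state. What of the three-carbon chain between the two silicon contacts? Its transition state has a C6-C4 bond order of 1.35 at the transition state and a C4-C9 bond order of 1.22. The saddle point is central, and the path runs in one stage. And what happens to the charges on silicon and on the carbon that receives it? Silicon shows a charge of 0.96 e on Si5 at the reactant end of the path and a charge of 1.05 e on Si5 at the transition state. The receiving carbon shows a charge of -0.16 e on C9 at the reactant end of the path and a charge of -0.27 e on C9 at the transition state.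

How high is the climb, and where does the step end? What follows is electronic energy at B3LYP-D3(BJ)/def2-TZVP on geometries from B3LYP-D3(BJ)/def2-SVP in the gas phase wherever nothing else is named, with each barrier counted from the reactant at its lowest located minimum. The calculation gives a barrier of 46.5 kcal/mol in electronic energy above the reactant at its lowest located minimum at B3LYP-D3(BJ)/def2-TZVP//B3LYP-D3(BJ)/def2-SVP in the gas phase. The step closes with a 4.8 kcal/mol reaction energy in electronic energy between the separate, relaxed molecules of the two sides at B3LYP-D3(BJ)/def2-TZVP//B3LYP-D3(BJ)/def2-SVP in the gas phase.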